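In `C/[N+:3]([CH2-:2])=[CH:7]/C#N.CC(=O)[C:1](C)=[CH2:4]>>CC(=O)[C@:1]1(C)[C@@H:7](C#N)[N:3](C)[CH2:2][CH2:4]1`, the bonds to be made are C7-C1 and C2-C4, and the drawn structures show none that breaks. As drawn, from left to right, this step is a 1,3-dipolar cycloaddition of an azomethine ylide to an alkene.

What does the ylide bring to these bonds? The ylide `[CH2-:2]/[N+:3](C)=[CH:7]\C#N` has a reacting chain of three atoms: C2, N3 and C7. C2 is a methylene end with a formal negative charge. N3 holds the formal positive charge and a methyl group, and it is drawn with a double bond to C7. C7 bears one hydrogen and the cyano group.

What does the alkene bring? In `[CH2:4]=[C:1](C)C(C)=O`, a double bond joins C1 and C4. C4 is an unsubstituted methylene end. C1 bears a methyl group and an acetyl group, whose carbonyl carbon is bonded directly to C1.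

Which atom meets which? C7, the ylide end with the cyano group, meets C1, the alkene carbon with two substituents. C2 meets C4, methylene end to methylene end. C1-C4 and N3-C7 each drop to a single bond.

What is new in the product? `CC(=O)[C@@:1]1(C)[CH2:4][CH2:2][N:3](C)[C@@H:7]1C#N` is a five-membered ring of four carbons and one nitrogen, closed by the two new bonds. C1 is now a quaternary ring carbon that keeps its methyl and acetyl groups. C7 is a stereocentre between C1 and N3 and keeps its hydrogen and cyano group. N3 is a neutral ring nitrogen with its methyl group, and C2 and C4 are neighbouring ring methylene groups.

What shape does the saddle point take? The transition state is endo, with the acetyl carbonyl group s-cis to the C1-C4 double bond.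

The geometries come from B3LYP-D3(BJ)/def2-SVP; the barriers, electronic energies in the gas phase, count from the complex of the two partners. Counted from the separated molecules this step's barrier at B3LYP-D3(BJ)/def2-SVP is negative, -9.6 kcal/mol: the two first bind to a complex 12.2 kcal/mol below them, and the saddle point still lies below where they started; so the barriers here count from that complex. Keep basis-set superposition in mind: with a double-zeta basis, partners that sit close use each other's basis functions, so the complex and the saddle point both come out a few kcal/mol too low relative to the separated molecules. The barrier of this step: 2.6 kcal/mol at B3LYP-D3(BJ)/def2-SVP; 5.4 kcal/mol at ωB97M-V/def2-TZVP; the move, +2.8 kcal/mol. In its class, 308 steps computed alike, the same change comes to +1.5 kcal/mol in the median and to between +0.4 kcal/mol and +2.5 kcal/mol in eight of ten: this step lies over the upper end of that span. For a next step of this class computed alike: add the class's median to the barrier at B3LYP-D3(BJ)/def2-SVP and allow for 1.1 kcal/mol: in eight of ten or more of these steps the sum lay that near the barrier at ωB97M-V/def2-TZVP. This step's own sum, 4.1 kcal/mol, misses its barrier at ωB97M-V/def2-TZVP by 1.3 kcal/mol: more than the allowance; with nothing added the two barriers lie 2.8 kcal/mol apart; this step is one of the 308 steps counted.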